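`CCO/[CH:4]=[CH:7]/[CH2:8][S:2][C:5]#[N:6]`

Trust the drawing before anything else: an ethoxy group sits on C4, C4 is doubly bonded to C7, C7 joins the methylene end C8, and C8 holds S2, which carries the cyano group N6-C5. The reaction as drawn is `CCO/[CH:4]=[CH:7]/[CH2:8][S:2][C:5]#[N:6]>>CCO[C@@H:4]([CH:7]=[CH2:8])[N:6]=[C:5]=[S:2]`. The step drawn here, read from left to right, is a [3,3]-sigmatropic rearrangement of an allylic cyanate or thiocyanate to an isocyanate or isothiocyanate. Reading the two sides against each other, N6-C4 forms and S2-C8 breaks. C7-C4 drops to a single bond and N6-C5 drops from a triple to a double bond, while C8-C7 and C5-S2 each rise to a double bond. At the transition state the reacting atoms form a ring of six atoms.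

What should such a molecule do? The forecaster pictured a single cyclic event with one transition state and no intermediate, which meant one stage. It reasoned that the oxygen on C4 would spread the cationic character of the allylic fragment as S2-C8 stretched. The thiocyanate fragment should leave readily, with its negative charge shared by sulfur and nitrogen. From these two features the forecaster inferred that S2-C8 would change before N6-C4. It argued that an exothermic step would pull the saddle toward the reactant side. The loosening of S2-C8 would have to go some way before the saddle, and the forecaster concluded that the transition state would be central. It thought that the ethoxy group on C4 should trim the barrier of simple allylic relatives.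

Each of those claims needs testing. The terms come first: the level is B3LYP-D3(BJ)/def2-SVP in the gas phase, the energies are given in electronic energy and a barrier is counted from the minimum at the reactant end of the path, unless something else is named. Charges are IAO charges and bond orders are Wiberg bond orders in the IAO basis.

Where do N6-C4 and S2-C8 stand near the start of the stretch? The point at 3% of the stretch of the path in which the bonds change has an electronic energy at B3LYP-D3(BJ)/def2-SVP in the gas phase of 2.7 kcal/mol above the minimum at the reactant end of the path, with 2.85 Å for N6-C4 (bond order 0.02), 2.02 Å for S2-C8 (0.79).

Which of these two bonds really moves first? The blind forecast that S2-C8 would change before N6-C4 along the path holds: along the path S2-C8 changes before N6-C4. And where does each bond reach its midpoint? S2-C8 is half changed at 31% of the stretch of the path in which the bonds change, and N6-C4 is half changed at 74% of that stretch.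

Where, then, is the saddle? The transition state lies at 60% of that stretch. What do N6-C4 and S2-C8 measure at that place? The point at 60% of the stretch of the path in which the bonds change has an electronic energy at B3LYP-D3(BJ)/def2-SVP in the gas phase of 10.0 kcal/mol above the minimum at the reactant end of the path, with 2.20 Å for N6-C4 (bond order 0.25), 2.86 Å for S2-C8 (0.19). How far have the two bonds come by then? The blind forecast that the transition state would be central holds: the two forming and breaking bonds have made 53% of their change in bond order at the transition state, on average: by that measure (under 40% early, over 60% late) it is central; where it lies on the way, in per cent of the stretch, is another measure. Which of them is in front there? At the transition state, N6-C4 is less advanced than S2-C8.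

How many stages does the path run in? The blind forecast that the path would run in one stage does not hold: the path runs in two stages through a single transition state, with no minimum between them.

How high is that saddle? The computed climb comes to a 17.8 kcal/mol barrier in electronic energy above the minimum at the reactant end of the path at ωB97M-V/def2-TZVP//B3LYP-D3(BJ)/def2-SVP in the gas phase. Beside it stands a 10.0 kcal/mol barrier in electronic energy above the minimum at the reactant end of the path at B3LYP-D3(BJ)/def2-SVP in the gas phase. The blind forecast of 20.0 kcal/mol for the barrier in electronic energy above the minimum at the reactant end of the path at B3LYP-D3(BJ)/def2-SVP in the gas phase turned out 10.0 kcal/mol too high.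

And N6-C4 and S2-C8 past the saddle, where do they stand? The point at 76% of the stretch of the path in which the bonds change has an electronic energy at B3LYP-D3(BJ)/def2-SVP in the gas phase of 8.2 kcal/mol above the minimum at the reactant end of the path, with 1.90 Å for N6-C4 (bond order 0.49), 3.02 Å for S2-C8 (0.09).

At 76% of that stretch the path is not yet at its end: the energy there lies 15.6 kcal/mol above the minimum at the product end of the path. The calculation gives a reaction energy of -7.4 kcal/mol in electronic energy between the minima at the two ends of the path at B3LYP-D3(BJ)/def2-SVP in the gas phase.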